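`Fc1ccc([C:8]#[N+:4][O-:1])cc1.CO[C:5]#[C:2]C`

Two bonds have to be made here, C8-C2 and O1-C5, and none has to be broken outright. The partners are `Fc1ccc([C:8]#[N+:4][O-:1])cc1` and `CO[C:5]#[C:2]C`, and what they give is `CO[c:5]1[o:1][n:4][c:8](-c2ccc(F)cc2)[c:2]1C`.

What do the drawn structures say about the reacting atoms? In the nitrile oxide, C8 carries the fluorophenyl ring and is triply bonded to N4, which bears a formal positive charge; O1 sits on N4 with a formal negative charge. In the alkyne, C2 carries a methyl group and C5 carries the methoxy group. In the ring of the isoxazole that results, O1 is bonded to C5 and N4, and C8 to N4 and C2, so the methoxy group ends up next to the ring oxygen and the methyl group next to the carbon that bears the aryl ring.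

What else changes besides the two new bonds? The triple bond C8-N4 drops to a double bond, as the drawn product can be read, and the triple bond C2-C5 drops to a double bond likewise. At the transition state the reacting atoms O1, N4, C8, C2 and C5 form a ring of five atoms.

Three things are open. Where on the path does the energy reach its top, and how high is that? Do the two new bonds change at once or one after the other? Does the path pass through any resting place on the way?

Before any figures, two conventions are needed. On the quantities that describe bonding, bond orders are Wiberg bond orders in the IAO basis and charges are IAO charges. On energies, energies are given in electronic energy at B3LYP-D3(BJ)/def2-SVP in the gas phase, unless something else is named, and a barrier is counted from the complex of the two partners.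

Where do the two pairs of atoms stand near the reactant end of the stretch? The distances to look at are those between C8 and C2 and between O1 and C5: at 3% of the stretch of the path in which the bonds change the electronic energy at B3LYP-D3(BJ)/def2-SVP in the gas phase is 15.7 kcal/mol above the complex of the two partners, with C8-C2 at 2.47 Å (bond order 0.09), O1-C5 at 2.61 Å (0.06).

Where does the top of the path lie? According to the calculation, the transition state comes at 19% of the stretch of the path in which the bonds change. In terms of position, judged by how far the bond changes have come, the transition state is early.

How high is that top? The computed path has a 19.0 kcal/mol barrier in electronic energy above the complex of the two partners at B3LYP-D3(BJ)/def2-SVP in the gas phase. With the energy taken again on the same geometries, the result is a 21.3 kcal/mol barrier in electronic energy above the complex of the two partners at ωB97M-V/def2-TZVP//B3LYP-D3(BJ)/def2-SVP in the gas phase.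

What do the two forming bonds look like just past the top? The same two distances and their bond orders are the thing to watch: at 25% of the stretch of the path in which the bonds change the electronic energy at B3LYP-D3(BJ)/def2-SVP in the gas phase is 18.4 kcal/mol above the complex of the two partners, with C8-C2 at 2.16 Å (bond order 0.34), O1-C5 at 2.41 Å (0.20).

Is there a resting place further on? As for its form, the path has a single stage.

That leaves the sequence of the two new bonds. The optimised path settles it: along the path C8-C2 changes before O1-C5.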